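Let us start with the bonds that have to be made and broken. In `C/[N:1]=[C:6](/C)[CH:5](N)[N:3](C)N` two new bonds form, N3-C6 and C5-N1. One bond, C5-N3, breaks. The double bond C6-N1 drops to a single bond. What does that do to the skeleton? The hydrazine nitrogen N3, with its methyl and amino groups, leaves C5 and lands on the neighbouring carbon C6, while the imine nitrogen N1 reaches across to C5. You end with `C[N:1]1[C:6](C)([N:3](C)N)[CH:5]1N`, where N1, C6 and C5 make up a three-membered ring as drawn. Which atoms take part at the saddle point? N1, C6, C5 and N3, and there the reacting atoms form a ring of four atoms.

The saddle point and the minima on both sides of it were optimised at B3LYP-D3(BJ)/def2-SVP; every other level is a single point on those geometries. Now you can put the questions. How high is the barrier of this step at the geometry's own level? What do the other levels give for the same saddle point? And what does the product cost against the reactant? Before any energy you need the convention: barriers are counted from the minimum at the reactant end of the path; unless something else is named they are given in electronic energy, in the gas phase, at B3LYP-D3(BJ)/def2-SVP.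

Take the barriers one level after another. The optimisation level itself yields a barrier of 65.5 kcal/mol in electronic energy above the minimum at the reactant end of the path at B3LYP-D3(BJ)/def2-SVP in the gas phase. With the next level you get a barrier of 65.3 kcal/mol in electronic energy above the minimum at the reactant end of the path at B3LYP/def2-SVP//B3LYP-D3(BJ)/def2-SVP in the gas phase. The third level in the row returns a barrier of 69.2 kcal/mol in electronic energy above the minimum at the reactant end of the path at ωB97M-V/def2-TZVP//B3LYP-D3(BJ)/def2-SVP in the gas phase.

What about the two ends of the path? In the same order, you find a reaction energy in electronic energy between the minima at the two ends of the path at B3LYP-D3(BJ)/def2-SVP in the gas phase that comes to 18.0 kcal/mol. Then comes a reaction energy in electronic energy between the minima at the two ends of the path at B3LYP/def2-SVP//B3LYP-D3(BJ)/def2-SVP in the gas phase that comes to 17.2 kcal/mol. The calculation closes the row with a reaction energy in electronic energy between the minima at the two ends of the path at ωB97M-V/def2-TZVP//B3LYP-D3(BJ)/def2-SVP in the gas phase that comes to 16.9 kcal/mol.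

Now the shifts against the geometry's own level, again in that order. Going from B3LYP-D3(BJ)/def2-SVP to B3LYP/def2-SVP//B3LYP-D3(BJ)/def2-SVP, in electronic energy in the gas phase, moves the barrier, counted from the minimum at the reactant end of the path, by 0.1 kcal/mol, which counts as about the same. Going from B3LYP-D3(BJ)/def2-SVP to ωB97M-V/def2-TZVP//B3LYP-D3(BJ)/def2-SVP, in electronic energy in the gas phase, raises the barrier, counted from the minimum at the reactant end of the path, by 3.7 kcal/mol.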